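In `[H]/[N:2]=[CH:8]/C[C:3](C)([OH:6])[CH:4](C)O>>C[CH:4](O)[CH:8](C[C:3](C)=[O:6])[NH2:2]` the bonds to be made are C4-C8 and N2-H6, and the bonds to be broken are C4-C3 and O6-H6. By its class are meant the steps of two public data sets, computed anew, that share its pattern of bonds formed, broken and changed in order between the same elements. The reactant is a neutral open chain with an imine at one end and two hydroxyl groups on neighbouring carbons. At the imine end, N2 carries one hydrogen and is doubly bonded to C8, and C8 carries one hydrogen and a methylene group. That methylene group links C8 to C3. C3 is a tertiary alcohol carbon: besides the methylene group it carries a methyl group, the hydroxyl oxygen O6 and C4. O6 holds H6, the hydrogen that changes partner. C4 is a secondary alcohol carbon with one hydrogen, a methyl group and the second hydroxyl group, and all three of these stay on C4 through the step. Two atoms change partner: H6 passes from O6 to N2, and C4 passes from C3 to C8. In the same step C3-O6 rises to a double bond and C8-N2 drops to a single bond. The methylene group keeps both its carbon neighbours. At the saddle point the reacting atoms form a ring of six atoms, which runs C3, O6, H6, N2, C8, C4 and back to C3. The product is a ketone and a primary amine: O6 is now a carbonyl oxygen on C3, C8 bears an amino group whose nitrogen is N2, and C4 is bound to C8 and keeps its hydroxyl group. Counted from the minimum at the reactant end of the path: electronic energies, gas phase, geometries from B3LYP-D3(BJ)/def2-SVP throughout. 66.9 kcal/mol at M06-2X/def2-TZVP, 66.7 kcal/mol at ωB97M-V/def2-TZVP: this step's barrier moves by -0.2 kcal/mol between the two. The class's own record, 31 steps computed alike: a median move of -0.4 kcal/mol, eight of ten from -1.3 kcal/mol to +0.8 kcal/mol: this step lies inside that span. Between M06-2X/def2-TZVP and ωB97M-V/def2-TZVP the class's median move is small, -0.4 kcal/mol: on a next step of this class computed alike it is the allowance that counts: 1.2 kcal/mol around the barrier at M06-2X/def2-TZVP with the median added, as in eight of ten or more of these steps. For this step the sum is 66.5 kcal/mol and the barrier at ωB97M-V/def2-TZVP 66.7 kcal/mol: 0.2 kcal/mol apart, within the allowance; with nothing added the two barriers lie 0.2 kcal/mol apart; this step is one of the 31 steps counted.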